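Look at the reaction as drawn: `C1(N(Cc2ccccc2)C(=O)c2ccc(cc12)C(N(c1c(ccc([c:9]1)Cl)C(=O)O)C[CH:6]=[CH2:7])=O)=O>>c1c2C(=O)N(Cc3ccccc3)C(c2cc(c1)C(=O)N1C[CH:6][CH2:7][c:9]2c1c(ccc2Cl)C(=O)O)=O`. Begin at C9. This ring carbon carries the unpaired electron, and you see two substituted ring carbons beside it: one bears the chlorine, the other bears the nitrogen. What does that nitrogen carry? It holds a carbonyl group and a methylene, and the methylene is bonded to C6. C6 is double-bonded to C7, and C7 is the methylene end of the allyl group. The carboxylic acid group sits on the other ring carbon beside the nitrogen-bearing carbon.

The drawing shows a six-membered ring closure by an aryl radical onto an allyl group.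

Which bonds have to change? One new bond, C7-C9, forms. C7-C6 becomes a single bond, and in the product C6 carries the unpaired electron. No bond breaks as drawn. That leaves you two questions about the transition state. How close are C7 and C9 there, and how much has the double bond stretched?

For the new bond, you read a C7-C9 distance of 2.38 Å at the transition state, and next to it a C7-C9 distance of 1.51 Å at the path's product end. The other bond shows C7-C6 at 1.32 Å at the start of the path, a C7-C6 distance of 1.34 Å in the transition structure and a C7-C6 distance of 1.49 Å at the product end.

Now, how high is the barrier, and where does the step finish? For the energies, counting starts at the path's first minimum, in gas-phase electronic energy. The source of both geometries and energies is OrbMol v2, which is a neural network potential. The calculation gives this step a 2.0 kcal/mol barrier. It comes with a reaction energy of -42.0 kcal/mol from start to end of the path. One starting conformer stands behind the barrier. The potential approximates ωB97M-V with def2-TZVPD.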